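What can be read off the drawings alone? The first reactant is `C#C[C:7](=[CH2:3])[CH3:6]`. Its atom C7 carries three things: an ethynyl group, a methylene end C3 joined by a double bond, and a methyl group C6 with the hydrogen H6. The second reactant is `[CH2:4]=[CH2:2]`, two methylene ends C2 and C4 and nothing else on them. The product is `C#C[C:7]([CH2:3][CH2:2][CH3:4])=[CH2:6]`. Comparing the two sides tells which bonds must change. C3-C2 forms, C4-H6 forms, and C6-H6 breaks. C3-C7 drops to a single bond, C2-C4 drops to a single bond, and C7-C6 rises to a double bond. The reacting atoms C7, C3, C2, C4, H6 and C6 make up a ring of six atoms at the transition state.

What would one say about this step with no number at hand? The forecaster reasoned that the second reactant, having no group to pull charge toward itself, should be a reluctant partner. It reasoned that a strong bond from methyl carbon to hydrogen must also be given up, so the climb should be demanding. The forecaster thought that the carbon-carbon bond would organise the ring and would therefore change before the hydrogen arrives at its new carbon. It argued that a release of energy should speak against a late saddle point, while the height of the climb should speak against an early one, so it expected a central one. The forecaster pictured a single stage with no hidden intermediate.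

Before any number is taken on trust, two conventions have to be fixed. On energies: unless something else is named, an energy here is an electronic energy at B3LYP-D3(BJ)/def2-SVP in the gas phase, and a barrier is counted from the complex of the two partners. On bonding: by bond order is meant the Wiberg bond order in the IAO basis.

Now the path, from the reactant end. Where do the carbon ends stand, and where is H6, a short way into the stretch? The calculation finds that at 26% of the stretch of the path in which the bonds change the electronic energy at B3LYP-D3(BJ)/def2-SVP in the gas phase is 19.2 kcal/mol above the complex of the two partners, with C4-H6 at 1.89 Å (bond order 0.08), C3-C2 at 2.26 Å (0.18), C6-H6 at 1.11 Å (0.85). The next thing to look at is the hydrogen between its two carbons at the top of the profile. There, at 53% of that stretch the energy is 27.8 kcal/mol, with C4-H6 at 1.53 Å (bond order 0.34), C3-C2 at 2.03 Å (0.52), C6-H6 at 1.27 Å (0.59).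

How high is that top? The path's own level has a barrier of 27.8 kcal/mol in electronic energy above the complex of the two partners at B3LYP-D3(BJ)/def2-SVP in the gas phase. A second level, applied to the same geometries, yields a barrier of 35.0 kcal/mol in electronic energy above the complex of the two partners at ωB97M-V/def2-TZVP//B3LYP-D3(BJ)/def2-SVP in the gas phase. On the height, the blind forecast of 33.0 kcal/mol for the barrier in electronic energy above the complex of the two partners at B3LYP-D3(BJ)/def2-SVP in the gas phase was 5.2 kcal/mol too high.

Where along the bond changes does the saddle point lie? The blind forecast that the transition state would be central holds: judged by how far the bond changes have come, the transition state is central.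

Is there a resting place anywhere on the way? As to the profile's form, the forecast that the path would run in one stage holds: the path runs in one stage.

That leaves the sequence of the two new bonds. C3-C2 reaches half of its change at 52% of the stretch of the path in which the bonds change, and C4-H6 reaches half of its change at 58% of that stretch. The blind forecast that C3-C2 would change before C4-H6 along the path has the numbers leaning in its favour: they put C3-C2 ahead, though not by enough on every measure for a firm call.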